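Which bonds have to be made and broken in `COC(=O)C[CH2:6][c:8]1[n:7][o:3][c:2](=O)[o:4]1>>COC(=O)C[CH2:6][N:7]=[C:8]=[O:4].O=[C:2]=[O:3]`? C6-N7 forms; C6-C8, N7-O3 and C2-O4 break. As drawn, from left to right, this step is a loss of carbon dioxide from a dioxazolone to an isocyanate (the Lossen type).

What is the molecule on the left? It is `COC(=O)CCc1noc(=O)o1`, a five-membered ring of two carbon atoms, two oxygen atoms and one nitrogen atom. One ring carbon bears a carbonyl oxygen, and the other bears a chain that ends in a methyl ester.

What sits at the reacting atoms? C8 is bonded to N7 and O4 in the ring and to C6 outside it. C6 is a methylene carbon, and its other carbon neighbour is a second methylene group, which carries the ester group. C2 stands between O3 and O4 and bears the carbonyl oxygen. N7 and O3 are neighbours in the ring.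

What stands on the right? There are two molecules. The first is the isocyanate `COC(=O)C[CH2:6][N:7]=[C:8]=[O:4]`: C6 has passed from C8 to N7, the chain now ends in the row N7, C8, O4, and C8-O4 rises to a double bond. The second is carbon dioxide, `O=[C:2]=[O:3]`, made of C2, O3 and the former carbonyl oxygen, and O3-C2 rises to a double bond.

The energies are electronic, in the gas phase; each reaction energy is taken between the separate, relaxed molecules of the two sides; only the level of the energy changes: the geometries are those of B3LYP-D3(BJ)/def2-SVP. This step's reaction energy reads -37.6 kcal/mol at M06-2X/def2-TZVP and -36.0 kcal/mol at ωB97M-V/def2-TZVP; that is a shift of +1.6 kcal/mol. For this class (256 counted steps), the median shift is +1.6 kcal/mol, with eight of ten between +1.4 kcal/mol and +1.9 kcal/mol; this step is among those counted and lies inside that span. As to a further step of the class, its reaction energy at M06-2X/def2-TZVP plus 1.6 kcal/mol stands for the one at ωB97M-V/def2-TZVP, give or take 0.3 kcal/mol, as far as that span reaches from the median; it is the shift's spread that the margin measures: how near either level comes to the true value is another matter. Worked on this step, -37.6 kcal/mol plus 1.6 kcal/mol makes -36.0 kcal/mol: the value at ωB97M-V/def2-TZVP, to the tenth.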